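`C[Si](C)(C)[C:2](=[CH2:4])[CH-:8][N+:6]#[C:5]C`

Question: what does exchanging the phenoxy group for a trimethylsilyl group do to the barrier and to the transition state of this reaction?

Answer: the one change is the group on C2, and the rest of the two molecules is the same. In the trimethylsilyl member, silicon is bonded to C2, and the reaction is `C[Si](C)(C)[C:2](=[CH2:4])[CH-:8][N+:6]#[C:5]C>>C[Si](C)(C)[C:2]1=[CH:8][N:6]=[C:5](C)[CH2:4]1`. In the phenoxy member, an oxygen carrying a phenyl ring is bonded to C2, and the reaction is `C[C:5]#[N+:6][CH-:8][C:2](Oc1ccccc1)=[CH2:4]>>C[C:5]1=[N:6][CH:8]=[C:2](Oc2ccccc2)[CH2:4]1`.

Reading the structures, C4 is the methylene end of the double bond to C2, C8 links C2 to N6, and C5 carries a methyl group and stands at the end of the triple bond to N6. One bond forms, C5-C4. C2-C4 drops to a single bond and C8-C2 rises to a double bond. C5-N6 is drawn triple on the left and double on the right. The products, `CC1=NC=C([Si](C)(C)C)C1` and `CC1=NC=C(Oc2ccccc2)C1`, each have a five-membered ring.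

The varied group therefore stands on an atom that gains no new bond, directly next to C4, one end of the bond that forms. Its own atom has bonds that change order. Three questions are open. How high is the barrier in each member? What does the new bond look like at each transition state? Where does each step end?

For the energies, the level is ωB97M-V/def2-TZVP//B3LYP-D3(BJ)/def2-SVP in the gas phase and the energies are given in electronic energy, unless something else is named; a barrier is counted from the reactant at its lowest located minimum. Between the two structures, going from the phenoxy member to the trimethylsilyl member lowers the barrier in electronic energy above the reactant at its lowest located minimum at ωB97M-V/def2-TZVP//B3LYP-D3(BJ)/def2-SVP in the gas phase by 1.2 kcal/mol, from 11.4 kcal/mol to 10.2 kcal/mol.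

Now the two transition states. For what follows, the bond orders are of Wiberg's kind, in the IAO basis, at B3LYP-D3(BJ)/def2-SVP. As to their place on the path, the transition state is early in both members. The bond to examine is the only one that forms, C5-C4, whose end C4 stands beside the varied group. How long is it in each member, and how much of its change has it made? For the optimised structures, the two members are about the same in the C5-C4 distance and the share of its change in bond order that C5-C4 has made, all at the transition state.

Then the end of the step, with the group still on C2 in each ring. As computed, the reaction energy in electronic energy between the separate, relaxed molecules of the two sides at ωB97M-V/def2-TZVP//B3LYP-D3(BJ)/def2-SVP in the gas phase for the trimethylsilyl member, -52.1 kcal/mol, is lower than that for the phenoxy member, -47.1 kcal/mol.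

One comparison remains for the barrier: the barrier in electronic energy above the reactant at its lowest located minimum at B3LYP-D3(BJ)/def2-SVP in the gas phase for the phenoxy member, 13.6 kcal/mol, and that for the trimethylsilyl member, 13.4 kcal/mol, are about the same.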